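The question is which of the two carbon groups on the carbinol carbon of the diol `C[CH2:3][CH:5]([OH:2])[CH2:9]O` is found on the alkene `[CH2:4]=[CH:6]C` in the product, and what barrier each choice comes to.

The alkene carries a methyl group on C6, and its other doubly bonded carbon, C4, is a methylene end. In the diol the reacting centre is C5: it bears the hydroxyl group O2-H2, one hydrogen, an ethyl group attached through its methylene carbon C3, and a hydroxymethyl group attached through C9. C3 and C9 are the two carbons whose bond to C5 can break, and they make the fork.

Channel 1 is drawn as `C[CH:6]=[CH2:4].CC[CH:5]([OH:2])[CH2:9]O>>C[CH:6]([CH3:4])[CH2:9]O.CC[CH:5]=[O:2]`. In it C4-H2 forms and C6-C9 forms, while O2-H2 breaks and C5-C9 breaks; C5-O2 rises to a double bond and C6-C4 drops to a single bond. H2 sits on O2 in the reactant and on C4 in the product, and C9 sits on C5 in the reactant and on C6 in the product. The products are the alcohol `CC(C)CO` and the aldehyde `CCC=O`.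

Channel 2 is drawn as `C[CH:6]=[CH2:4].C[CH2:3][CH:5](CO)[OH:2]>>OC[CH:5]=[O:2].C[CH:6]([CH3:4])[CH2:3]C`. H2 has the same two places, with H2-O2 breaking and C4-H2 forming, but here C3-C5 breaks and C6-C3 forms. C5-O2 rises to a double bond and C6-C4 drops to a single bond, as in channel 1. The products are the aldehyde `O=CCO` and the alkane `CCC(C)C`. Each channel forms two bonds and breaks two, and at each transition state the reacting atoms form a ring of six atoms.

The forecaster reasoned that the strength of the breaking carbon-carbon bond would decide the ranking. It thought that a bond between two oxygen-bearing carbons such as C5-C9 would be weaker than an ordinary alkyl bond. It argued that the hydroxyl group on C9 could lend a lone pair to the migrating carbon at the saddle point. The forecaster judged that C3 would have no such help. It judged that the products would differ too little to overturn this argument. The forecaster expected that channel 1 would have the lower barrier, and it guessed a size for the gap between the two barriers.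

The level is B3LYP-D3/TZVP in the gas phase and the energies are given in electronic energy, unless something else is named; a barrier is counted from the separate reactants, each as the data set optimised it on its own. The energies are the RGD1 data set's own, at B3LYP-D3/TZVP; the set assigned each saddle point to its reaction with a trained classifier and reports no path followed from any of them at a DFT level; bond orders and charges are ours, at B3LYP-D3(BJ)/def2-SVP on the data set's geometries. The blind forecast that channel 1 would have the lower barrier holds: the barrier in electronic energy at B3LYP-D3/TZVP in the gas phase (above the separate reactants, each as the data set optimised it on its own) on channel 2, 79.0 kcal/mol, is higher than that on channel 1, 72.8 kcal/mol. On the gap between the channels: the blind forecast of 4.0 kcal/mol for the gap by which channel 1 would lie below the other, both barriers taken in electronic energy at B3LYP-D3/TZVP in the gas phase (above the separate reactants, each as the data set optimised it on its own), came out 2.2 kcal/mol too small.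

In the calculation, channel 1 has the lower barrier of the two channels told here, and the barrier in electronic energy at B3LYP-D3/TZVP in the gas phase (above the separate reactants, each as the data set optimised it on its own) of channel 2 lies 6.2 kcal/mol above that of channel 1. For the two pairs of products, the reaction energy in electronic energy at B3LYP-D3/TZVP in the gas phase (between the molecules of the two sides, each as the data set optimised it on its own) on channel 1, -13.6 kcal/mol, is lower than that on channel 2, -12.4 kcal/mol.

Next come the saddle points themselves, with the four bonds that form or break. The saddle point of channel 1 shows lengths of 1.17 Å for C4-H2 and 2.51 Å for C6-C9 and 1.58 Å for O2-H2 and 2.12 Å for C5-C9 at the transition state of channel 1. The saddle point of channel 2 shows lengths of 1.20 Å for C4-H2 and 2.57 Å for C6-C3 and 1.44 Å for H2-O2 and 2.19 Å for C3-C5 at the transition state of channel 2. Side by side, C4-H2 at the transition state of channel 1, 1.17 Å, and that bond at the transition state of channel 2, 1.20 Å, are about the same.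

How far each bond has changed is a matter of bond orders, and the bond orders are of Wiberg's kind, in the IAO basis, at B3LYP-D3(BJ)/def2-SVP on the data set's geometries. Around H2 in channel 1, C4-H2 has made 71% of its change in bond order at the transition state of channel 1, and O2-H2 has made 78% of its change in bond order. Around C9, C6-C9 has made 31% of its change in bond order, and C5-C9 has made 51% of its change in bond order. Around H2 in channel 2, C4-H2 has made 64% of its change in bond order at the transition state of channel 2, and H2-O2 has made 71% of its change in bond order. Around C3, C6-C3 has made 36% of its change in bond order, and C3-C5 has made 55% of its change in bond order.

Within channel 1, C4-H2 is further along than C6-C9 at the transition state of channel 1, and O2-H2 is further along than C6-C9 at the transition state of channel 1. At the transition state of channel 1, C5-C9 is less advanced than C4-H2, and at the transition state of channel 1, C5-C9 is less advanced than O2-H2. For channel 2 the yardstick is C6-C3: C4-H2 is further along than C6-C3 at the transition state of channel 2, H2-O2 is further along than C6-C3 at the transition state of channel 2, and C3-C5 is further along than C6-C3 at the transition state of channel 2. Across the channels, the share of its change in bond order that C4-H2 has made at the transition state of channel 2, 64%, is smaller than that at the transition state of channel 1, 71%. The transition state is central in both channels.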